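The drawing already tells a good deal about the two partners. In the six-membered ring of `O=c1[cH:9][cH:4][cH:3][cH:5]o1`, C5 stands next to the ring oxygen and C9 stands next to the carbonyl carbon. C3 and C4 lie between them, and each of these four ring carbons bears one hydrogen. In `[CH2:6]=[CH:2]Br`, the bromine sits on C2, and C6 is the methylene end of the alkene. As drawn, the step runs `O=c1o[cH:5][cH:3][cH:4][cH:9]1.Br[CH:2]=[CH2:6]>>O=C1O[C@H:5]2[CH:3]=[CH:4][C@@H:9]1[CH2:6][C@@H:2]2Br`.

The step drawn here, read from left to right, is a Diels-Alder reaction of a 2-pyrone with an alkene.

Two bonds form, C9-C6 and C5-C2, so the methylene end is joined to the atom beside the carbonyl carbon, and the carbon that bears the bromine is joined to the atom beside the ring oxygen. In the drawn structures, C4-C3 rises to a double bond. C9-C4 drops to a single bond, as do C3-C5 and C6-C2. The carbonyl carbon and the ring oxygen end up as a bridge between C9 and C5, C6 is a methylene group linking C9 and C2, and C2 still bears the bromine. The product is drawn with three stereocentres, at C5, C9 and C2.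

Two conventions apply to what comes next. Throughout, unless the sentence names something else, read every energy as electronic energy at B3LYP-D3(BJ)/def2-SVP in the gas phase and every barrier as measured from the complex of the two partners. Likewise, by bond order is meant the Wiberg bond order in the IAO basis, by charge the IAO charge.

Where does the transition state lie on the path?

On the computed path, 46% of the stretch of the path in which the bonds change lies before the transition state.

What do C9-C6 and C5-C2 look like at that place?

In the calculation, the point at 46% of the stretch of the path in which the bonds change has an electronic energy at B3LYP-D3(BJ)/def2-SVP in the gas phase of 22.9 kcal/mol above the complex of the two partners, with 2.23 Å for C9-C6 (bond order 0.38), 2.18 Å for C5-C2 (0.38).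

How high does the transition state stand?

The calculation gives a 22.9 kcal/mol barrier at B3LYP-D3(BJ)/def2-SVP in the gas phase, in electronic energy, above the complex of the two partners. Beside that value stands a 25.7 kcal/mol barrier at ωB97M-V/def2-TZVP//B3LYP-D3(BJ)/def2-SVP in the gas phase, in electronic energy, above the complex of the two partners.

How far have the bond changes come at the transition state?

Judged by how far the bond changes have come at the transition state, 39% on average (under 40% early, over 60% late), the transition state is early; the per cent of the stretch says where it lies on the way, which is another measure.

The path has a single stage.

How long are C9-C6 and C5-C2 at a point beyond the transition state, and what are their bond orders there?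

As computed, the point at 98% of the stretch of the path in which the bonds change has an electronic energy at B3LYP-D3(BJ)/def2-SVP in the gas phase of 12.7 kcal/mol below the complex of the two partners, with 1.72 Å for C9-C6 (bond order 0.89), 1.64 Å for C5-C2 (0.92).

From the point at 98% of that stretch the energy has 8.8 kcal/mol yet to fall to the minimum at the product end of the path.

The step as a whole comes out with a -21.5 kcal/mol reaction energy at B3LYP-D3(BJ)/def2-SVP in the gas phase, in electronic energy, between the minima at the two ends of the path.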